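`C/[N:8]=[N+:7](\[O-:4])[C@@H:2](C)N`

Question: for the shift of C2 from N7 to O4 in `C/[N:8]=[N+:7](\[O-:4])[C@@H:2](C)N`, giving `C/[N:8]=[N:7]\[O:4][CH:2](C)N`, how high is the barrier, how long are the two changing bonds at the saddle point, and where on the path does the transition state lie?

The forecaster could see the two drawn structures, the list of bonds that change, the level and the medium. It could see no energy, no distance and no bond order. As drawn, C2 carries a methyl group and an amino group and is bonded to N7. N7 bears the formal positive charge, O4 the formal negative charge, and N8 carries a methyl group. In the step C2-N7 breaks and C2-O4 forms, and the reacting atoms C2, N7 and O4 make a ring of three atoms at the transition state.

The forecaster reasoned that a shift of a saturated carbon between two neighbouring atoms would be electronically awkward. It expected the path to take on heterolytic character, with the migrating carbon leaving as a cation-like centre and the remaining fragment carrying negative charge. The forecaster thought that the lone pair of the amino group would support the carbon, and that the methyl group would add some further help. The negative charge was expected to spread over the oxygen and both nitrogens. From this support for the carbon the forecaster inferred that both partial bonds would be stretched, and that the breaking bond would be the somewhat shorter of the two. The forecaster argued that the barrier should stay appreciable, since a sigma bond breaks and charge has to be separated, but that the amino group should keep it within bounds. With the carbon pictured roughly midway between the two heteroatoms, the transition state was expected to be central.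

Now the geometry. In the reactant the optimised structure has a C2-N7 distance of 1.54 Å at the reactant end of the path. At the saddle point the same bond shows a C2-N7 distance of 2.37 Å at the transition state. The forecast of 2.00 Å for C2-N7 came out 0.37 Å too short. The new bond comes next, and the calculation finds a C2-O4 distance of 2.39 Å, against a C2-O4 distance of 1.46 Å at the product end of the path. For this length, the blind forecast of 2.10 Å for C2-O4 at the transition state came out 0.29 Å too short.

The energy needs a convention: the level is M06-2X/def2-TZVP//B3LYP-D3(BJ)/def2-SVP in the gas phase and the energies are given in electronic energy, unless something else is named; a barrier is counted from the minimum at the reactant end of the path. The climb to the three-membered saddle point comes out as a 50.1 kcal/mol barrier in electronic energy above the minimum at the reactant end of the path at M06-2X/def2-TZVP//B3LYP-D3(BJ)/def2-SVP in the gas phase. The blind forecast of 32.0 kcal/mol for the barrier in electronic energy above the minimum at the reactant end of the path at M06-2X/def2-TZVP//B3LYP-D3(BJ)/def2-SVP in the gas phase came out 18.1 kcal/mol too low.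

What remains is the position of the saddle point on the path, which is read from bond orders; charges are IAO charges and bond orders are Wiberg bond orders in the IAO basis, at B3LYP-D3(BJ)/def2-SVP. Bond by bond, C2-N7 has made 85% of its change in bond order at the transition state, while C2-O4 has made 4% of its change in bond order. Over both bonds, on average the two forming and breaking bonds stand at 45% of their change in bond order. On the question of position, the blind forecast that the transition state would be central holds: this is a central transition state.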